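The bonds to be made and broken carry their labels in this reaction: `COC[S:4]C.C[C:7](=[O:2])[O:5][OH:3]>>COC[S@@:4](C)=[O:3].C[C:7]([OH:2])=[O:5]`. As drawn, from left to right, this step is an oxidation of a sulfide or thiophene at sulfur by a peracid. Two bonds form, S4-O3 and H3-O2, and two break, O3-H3 and O3-O5. The sulfide `COC[S:4]C` is an open chain with no ring. Its reacting atom S4 bears two carbon groups and no hydrogen: a methyl group and a methoxymethyl group, whose methylene carbon stands between S4 and an ether oxygen. That ether oxygen and the methyl group on it are two bonds or more from S4, and none of their bonds stands among those that change. The peracid `C[C:7](=[O:2])[O:5][OH:3]` is an open chain as well. C7 bears a methyl group, is doubly bonded to O2 and singly bonded to O5. O5 is joined to O3, and O3 has H3 as its only other partner, which makes O3 the terminal oxygen of the peroxide unit. O2 bears no hydrogen in this molecule. The atoms that react thus run as a chain from O2 through C7, O5 and O3 to H3, and S4 stands apart from that chain in a separate molecule. In the same step, O5-C7 rises to a double bond and C7-O2 drops to a single bond. New in `COC[S@@:4](C)=[O:3]` is O3 on S4, drawn with a double bond and a defined configuration at sulfur, beside the two carbon groups. New in `C[C:7](=[O:5])[OH:2]` is the former H3 on O2, and O5 has lost O3 and is now the carbonyl oxygen on C7. Both barriers are electronic energies in the gas phase, counted from the separated molecules, on geometries from B3LYP-D3(BJ)/def2-SVP. This step's barrier reads 20.7 kcal/mol at M06-2X/def2-TZVP and 17.6 kcal/mol at ωB97M-V/def2-TZVP, a move by -3.1 kcal/mol. Of its class 68 steps are computed alike: for them that move has a median of -3.1 kcal/mol, and eight of ten lie between -3.6 kcal/mol and -2.9 kcal/mol: this step lies inside that span. Add the class's median to a barrier at M06-2X/def2-TZVP: in eight of ten or more of these steps the sum lay within 0.5 kcal/mol of the barrier at ωB97M-V/def2-TZVP; on a next step of the class allow for as much. For this step the sum is 17.6 kcal/mol and the barrier at ωB97M-V/def2-TZVP 17.6 kcal/mol: 0.0 kcal/mol apart, within the allowance; without the median added the miss is 3.1 kcal/mol; this step is itself among the 68 steps counted.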